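How does this oxygen-bridged ring system come apart, and how high is the climb?

Let us start with the drawing: `CC[C:7]1=[C:8](C#N)[C@@H:3]2O[C@H:5]1[CH:2]=[CH:1]2>>CC[C:7]#[C:8]C#N.o1[cH:3][cH:1][cH:2][cH:5]1`. C7 carries an ethyl group, C8 carries a cyano group, and those two carbons share a double bond. C3 and C5 are the bridgeheads: each bears a hydrogen, and the oxygen links them. C3 is bonded to C8 and C1, while C5 is bonded to C7 and C2. C1 and C2 bear hydrogens and share the other double bond.

As drawn, from left to right, this step is a retro-Diels-Alder loss of an alkyne from a 7-oxanorbornadiene to a furan.

Two bonds break, C3-C8 and C5-C7. The right side of the drawing shows a triple bond between C7 and C8, and a furan ring made of the oxygen with C3, C1, C2 and C5.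

Here is how a forecaster reasoned from these structures. The forecaster reasoned that the cyano group on C8 should lower the cost of the step. The forecaster argued that two strong carbon-carbon bonds would still have to stretch before the furan ring formed, and it inferred a figure for the barrier from these two pulls.

The forecaster reasoned that the cyano group could take up electron density at C8 as C3-C8 loosened, while C7 with its ethyl group would have no such outlet. It concluded that C3-C8 should lengthen first, with C5-C7 lagging behind.

The forecaster assumed the fragmentation to be uphill in electronic energy. It concluded that the transition state should resemble the separated products and should be late. The forecaster expected a single saddle with no hidden intermediate, and it judged that the path would run in one stage.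

Now to the numbers: unless something else is named, an energy here is an electronic energy at B3LYP-D3(BJ)/def2-SVP in the gas phase, and a barrier is counted from the minimum at the reactant end of the path. Bond orders are Wiberg bond orders in the IAO basis.

Take C3-C8 and C5-C7 as the bonds to watch: at 27% of the stretch of the path in which the bonds change the electronic energy at B3LYP-D3(BJ)/def2-SVP in the gas phase is 24.1 kcal/mol above the minimum at the reactant end of the path, with C3-C8 at 2.07 Å (bond order 0.58), C5-C7 at 1.72 Å (0.79).

Where does the transition state lie? The transition state lies at 49% of the stretch of the path in which the bonds change. The blind forecast that the transition state would be late does not hold: the two breaking bonds have made 60% of their change in bond order at the transition state, on average: by that measure (under 40% early, over 60% late) it is central; where it lies on the way, in per cent of the stretch, is another measure.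

How high is that saddle? The calculation gives a barrier of 39.1 kcal/mol in electronic energy above the minimum at the reactant end of the path at ωB97M-V/def2-TZVP//B3LYP-D3(BJ)/def2-SVP in the gas phase. The path's own figure is a barrier of 31.5 kcal/mol in electronic energy above the minimum at the reactant end of the path at B3LYP-D3(BJ)/def2-SVP in the gas phase. The blind forecast of 28.0 kcal/mol for the barrier in electronic energy above the minimum at the reactant end of the path at B3LYP-D3(BJ)/def2-SVP in the gas phase lies 3.5 kcal/mol under the calculated value.

Do C3-C8 and C5-C7 change together or one after the other? The blind forecast that C3-C8 would change before C5-C7 along the path has the numbers leaning in its favour: they put C3-C8 ahead, though not by enough on every measure for a firm call. At the transition state, C3-C8 is further along than C5-C7. Bond by bond, C3-C8 reaches half of its change at 35% of the stretch of the path in which the bonds change, and C5-C7 reaches half of its change at 49% of that stretch.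

As for the shape of the path, the blind forecast that the path would run in one stage holds: the path has a single stage.

Then look at C3-C8 and C5-C7 once more: at 98% of the stretch of the path in which the bonds change the electronic energy at B3LYP-D3(BJ)/def2-SVP in the gas phase is 18.5 kcal/mol above the minimum at the reactant end of the path, with C3-C8 at 2.76 Å (bond order 0.04), C5-C7 at 2.58 Å (0.07).

At 98% of that stretch the path is not yet at its end: the energy there lies 11.7 kcal/mol above the minimum at the product end of the path. The step carries a 6.8 kcal/mol reaction energy in electronic energy between the minima at the two ends of the path at B3LYP-D3(BJ)/def2-SVP in the gas phase.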